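Study notes, starting with the groups at the reacting atoms, reaction as drawn: `O=c1o[cH:8][cH:6][cH:7][cH:5]1.C[C:1](C1CC1)=[CH2:4]>>C[C@:1]1(C2CC2)[C@H:8]2OC(=O)[C@H:5]([CH:7]=[CH:6]2)[CH2:4]1`. In the ring, C5 sits next to the carbonyl carbon and C8 sits next to the ring oxygen, and each carries one hydrogen. On the other partner, C1 carries a methyl group and a cyclopropyl group, while C4 is a plain methylene end. As drawn, from left to right, this step is a Diels-Alder reaction of a 2-pyrone with an alkene. Two new bonds must form, C5-C4 and C8-C1. C7-C6 rises to a double bond, and C4-C1 drops to a single bond.

From the structures the forecaster mistook C5 beside the carbonyl for the electron-accepting end of the diene, which in this pyrone is C8. The forecaster reasoned that the two groups on C1 push density toward C4, and, following its mistake about C5, it judged the pairing of C4 with C5 a favourable match. The forecaster expected the ring to give up delocalisation at the transition state, and it reasoned that this would keep the barrier above that of an open-chain diene. The new quaternary carbon at C1 should add to that cost. For the overall energy, the forecaster reasoned that two sigma bonds replacing two pi bonds would be strongly downhill. The lost delocalisation and the new bicyclic bridge should eat into that gain.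

How high is the step, then? Unless something else is named, an energy here is an electronic energy at ωB97M-V/def2-TZVP on geometries from B3LYP-D3(BJ)/def2-SVP in the gas phase and a barrier is counted from the separated molecules. The calculation finds a 21.7 kcal/mol barrier above the separated molecules, in electronic energy at ωB97M-V/def2-TZVP//B3LYP-D3(BJ)/def2-SVP in the gas phase. The blind forecast of 26.0 kcal/mol for the barrier in electronic energy above the separated molecules at ωB97M-V/def2-TZVP//B3LYP-D3(BJ)/def2-SVP in the gas phase proved 4.3 kcal/mol too high.

That is the bare electronic number, and the saddle point stays the same while the kind of energy changes. Counting zero-point energy, the step carries a 23.3 kcal/mol barrier above the separated molecules, in electronic energy with zero-point energy at ωB97M-V/def2-TZVP//B3LYP-D3(BJ)/def2-SVP in the gas phase. The enthalpy of activation is the enthalpy difference between the saddle point and the starting molecules, with zero-point energy and thermal motion counted in. For enthalpy, the step carries a 22.5 kcal/mol barrier above the separated molecules, in enthalpy at ωB97M-V/def2-TZVP//B3LYP-D3(BJ)/def2-SVP in the gas phase. Free energy comes next, with a 37.4 kcal/mol barrier above the separated molecules, in free energy (harmonic, 1 atm) at ωB97M-V/def2-TZVP//B3LYP-D3(BJ)/def2-SVP in the gas phase. Treating the low modes differently gives a 37.5 kcal/mol barrier above the separated molecules, in free energy (low modes after Grimme, 1 atm) at ωB97M-V/def2-TZVP//B3LYP-D3(BJ)/def2-SVP in the gas phase. The standard state comes last. The harmonic treatment then gives a 35.5 kcal/mol barrier above the separated molecules, in free energy (harmonic, 1 M) at ωB97M-V/def2-TZVP//B3LYP-D3(BJ)/def2-SVP in the gas phase. The Grimme treatment gives a 35.6 kcal/mol barrier above the separated molecules, in free energy (low modes after Grimme, 1 M) at ωB97M-V/def2-TZVP//B3LYP-D3(BJ)/def2-SVP in the gas phase.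

What do other levels give for the same structures? On the geometries optimised at B3LYP-D3(BJ)/def2-SVP, the saddle point's and those of the minima on both sides, the barrier in electronic energy above the separated molecules in the gas phase comes to 17.2 kcal/mol at B3LYP-D3(BJ)/def2-SVP, 17.1 kcal/mol at B3LYP-D3(BJ)/6-31G(d), 21.8 kcal/mol at B3LYP-D3(BJ)/def2-TZVP, 14.5 kcal/mol at PBE0-D3(BJ)/def2-SVP and 21.7 kcal/mol at ωB97M-V/def2-TZVP. Now each one against the geometry's own level, basis set first: from B3LYP-D3(BJ)/def2-SVP to B3LYP-D3(BJ)/6-31G(d)//B3LYP-D3(BJ)/def2-SVP the barrier, counted from the separated molecules, moves by 0.1 kcal/mol: the two values count as about the same; both barriers are in electronic energy in the gas phase. With a different basis again, from B3LYP-D3(BJ)/def2-SVP to B3LYP-D3(BJ)/def2-TZVP//B3LYP-D3(BJ)/def2-SVP the barrier, counted from the separated molecules, rises by 4.6 kcal/mol; both barriers are in electronic energy in the gas phase. With the other functional, from B3LYP-D3(BJ)/def2-SVP to PBE0-D3(BJ)/def2-SVP//B3LYP-D3(BJ)/def2-SVP the barrier, counted from the separated molecules, falls by 2.7 kcal/mol; both barriers are in electronic energy in the gas phase.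

Last question: where does the step lead? The step has a reaction energy that comes to -16.9 kcal/mol between the minima at the two ends of the path, in electronic energy at B3LYP-D3(BJ)/def2-SVP in the gas phase. It also has a reaction energy that comes to -24.1 kcal/mol between the minima at the two ends of the path, in electronic energy at ωB97M-V/def2-TZVP//B3LYP-D3(BJ)/def2-SVP in the gas phase. It shows a reaction energy that comes to -28.9 kcal/mol between the separate, relaxed molecules of the two sides, in electronic energy at ωB97M-V/def2-TZVP//B3LYP-D3(BJ)/def2-SVP in the gas phase. The blind forecast of -21.0 kcal/mol for the reaction energy in electronic energy between the separate, relaxed molecules of the two sides at ωB97M-V/def2-TZVP//B3LYP-D3(BJ)/def2-SVP in the gas phase proved 7.9 kcal/mol too high.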